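`C[C:5](=[O:1])/[CH:3]=[CH:9]\[O:6][C:4](C)=O`

The bond to be made is O1-C4 and the bond to be broken is O6-C4, in the step `C[C:5](=[O:1])/[CH:3]=[CH:9]\[O:6][C:4](C)=O>>C/[C:5]([O:1][C:4](C)=O)=[CH:3]/[CH:9]=[O:6]`. The step drawn here, read from left to right, is a 1,5-shift of an acyl group between the two oxygens of an enol ester of a 1,3-dicarbonyl compound.

What is the reactant? It is an open chain of four carbons with an acetyl group on oxygen at its far end. C5 is a ketone carbon: it bears a methyl group, the doubly bonded O1, and C3. C3 and C9 each carry one hydrogen and are joined by a double bond. C9 bears O6, and O6 is the single-bonded oxygen of an ester whose carbonyl carbon is C4. As drawn, C5 and O6 stand cis across C3-C9.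

What happens at C4? It carries its methyl group and its doubly bonded oxygen on both sides of the arrow. The one thing that changes at this carbon is its single-bonded oxygen partner: O6 is lost and O1 takes its place.

What must the chain between the two oxygens do? O1-C5 drops to a single bond and C5-C3 rises to a double bond. C3-C9 drops to a single bond and C9-O6 rises to a double bond. C3 and C9 keep their hydrogens, and no carbon-carbon bond forms or breaks.

What is new in the product? `C[C:4](=O)[O:1]/[C:5](C)=[CH:3]\[CH:9]=[O:6]` is an isomer of the reactant and again an enol ester. O1 is now its ester oxygen, C9 is an aldehyde carbon, and O1 and C9 stand cis across C5-C3.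

On geometries from B3LYP-D3(BJ)/def2-SVP throughout: electronic energies in the gas phase, with barriers from the reactant at its lowest located minimum. This step's barrier reads 13.5 kcal/mol at B3LYP-D3(BJ)/def2-SVP and 14.3 kcal/mol at B3LYP-D3(BJ)/def2-TZVP, a move by +0.8 kcal/mol. That move has a median of -0.1 kcal/mol in its class (160 steps computed alike) and runs from -0.5 kcal/mol to +0.7 kcal/mol in eight of ten: this step lies over the upper end of that span. Between B3LYP-D3(BJ)/def2-SVP and B3LYP-D3(BJ)/def2-TZVP the class's median move is small, -0.1 kcal/mol: on a next step of this class computed alike it is the allowance that counts: 0.8 kcal/mol around the barrier at B3LYP-D3(BJ)/def2-SVP with the median added, as in eight of ten or more of these steps. For this step the sum is 13.4 kcal/mol and the barrier at B3LYP-D3(BJ)/def2-TZVP 14.3 kcal/mol: 0.9 kcal/mol apart, outside the allowance.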